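`[CH:2]#[CH:3].C1COC([S:8][OH:6])O1>>C1COC([S@:8]([CH:3]=[CH2:2])=[O:6])O1`

`[CH:2]#[CH:3].c1cncc([S:8][OH:6])c1>>c1cncc([S@:8]([CH:3]=[CH2:2])=[O:6])c1`

The two reactions shown share their class: either one, taken from left to right as drawn, is a syn addition of a sulfenic acid to an alkyne over five centres, giving the vinyl sulfoxide.

The same alkyne, with carbons C2 and C3, stands on the left-hand side of the 1,3-dioxolan-2-yl member and of the 3-pyridyl member. Beside it in each stands a sulfenic acid, in which S8 is bonded to O6 and O6 carries H6. The right-hand side of each member is one molecule, the vinyl sulfoxide, in which S8 carries O6 and the vinyl group, bonded through C3, with C2 as the terminal carbon. Two bonds are new on the right-hand side, C2-H6 and C3-S8, and the O6-H6 bond is gone. C2-C3 is drawn triple on the left-hand side and double on the right-hand side; the sulfur-oxygen bond is drawn single on the left-hand side and double on the right-hand side. The one group that is changed is the substituent on S8. In the 1,3-dioxolan-2-yl member it is a saturated five-membered ring, joined to S8 through the carbon between the two ring oxygens. In the 3-pyridyl member it is a six-membered pyridine ring, joined to S8 through a carbon separated from the ring nitrogen by one carbon. On both sides the group sits directly on S8, an atom whose bonds change.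

For both members the reaction energy is taken between the separate, relaxed molecules of the two sides, right-hand side less left-hand side; the level B3LYP-D3(BJ)/def2-SVP and the gas phase are common to the four reaction energies; the structures of reactants and products were optimised once, at B3LYP-D3(BJ)/def2-SVP, and their harmonic frequencies come from that level too; reaction energies are ranked with their signs, the more negative being the lower, and not ranked at 1.0 kcal/mol or less apart; a molecule's zero-point-corrected energy takes in, beside the electronic energy, the energy that its harmonic vibrations keep at absolute zero.

In electronic energy, -28.1 kcal/mol is computed as the reaction energy of the 1,3-dioxolan-2-yl member, -25.9 kcal/mol as that of the 3-pyridyl member: a difference of 2.2 kcal/mol, and the 1,3-dioxolan-2-yl member lies lower.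

In the zero-point-corrected energy the reaction energy of the 1,3-dioxolan-2-yl member is -25.1 kcal/mol and that of the 3-pyridyl member -22.9 kcal/mol: the 1,3-dioxolan-2-yl member is lower in reaction energy by 2.2 kcal/mol.

Subtracting the 1,3-dioxolan-2-yl member's reaction energy from the 3-pyridyl member's gives the energy of a formal exchange: the 3-pyridyl member's reaction forwards, the 1,3-dioxolan-2-yl member's backwards.

On going from electronic energy to the zero-point-corrected energy the reaction energy of the 1,3-dioxolan-2-yl member shifts by +3.0 kcal/mol, the one of the 3-pyridyl member by +3.0 kcal/mol; the difference is +2.2 kcal/mol both times: unchanged to the tenth.

For 279 counted pairs from 200 reactions of the class, this change of the kind of energy shifts a reaction energy by 2.9 kcal/mol and the difference within a pair by 0.1 kcal/mol, median sizes; in eight pairs out of ten the difference changes by at most 0.2 kcal/mol; a lower member can be named in electronic energy in 191 pairs: in the zero-point-corrected energy the same member is lower in 188, the other in none, and the call is too close in 3; the pairs counted for the class include this pair.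

For a pair of the class that was not counted, take the difference as it stands in electronic energy and use that value in the zero-point-corrected energy: eight pairs out of ten stay within 0.2 kcal/mol; the ranking is kept in 188 of 191 ranked pairs; one reaction energy alone shifts by 2.9 kcal/mol in the median, at least double the 0.1 kcal/mol of a difference; the counts compare one setting with the other and give no verdict on the harmonic treatment.

The rule holds exactly here: the difference is the same to the tenth at both settings; in electronic energy as in the zero-point-corrected energy, the lower reaction energy belongs to the 1,3-dioxolan-2-yl member.

How often such an estimate holds was counted on some computed cases of the class; for further cases it may hold less often.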